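`C[C:4]#[C:3]C.Fc1c(F)c(F)c([S:1][OH:9])c(F)c1F>>C/[CH:4]=[C:3](\C)[S@:1](c1c(F)c(F)c(F)c(F)c1F)=[O:9]`

`C[C:4]#[C:3]C.CCC[S:1][OH:9]>>CCC[S@:1](/[C:3](C)=[CH:4]/C)=[O:9]`

The two reactions shown share their class: either one, taken from left to right as drawn, is a syn addition of a sulfenic acid to an alkyne over five centres, giving the vinyl sulfoxide.

Both the pentafluorophenyl member and the propyl member start from the same alkyne: a chain of four carbons with its triple bond between C3 and C4 and a methyl group on each of those two atoms. On the left-hand side of each reaction, this alkyne stands beside a sulfenic acid, in which S1 carries O9 and O9 carries H9. On the right-hand side of each stands one molecule, the vinyl sulfoxide. The right-hand side has two bonds that the left-hand side lacks: C3-S1, which joins the sulfur to one alkyne carbon, and C4-H9, which puts the acid's hydrogen on the other. O9-H9 is gone. C4-C3 is drawn triple on the left and double on the right, and the sulfur-oxygen bond is drawn single on the left and double on the right.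

One group differs between the two reactions. In the pentafluorophenyl member, S1 bears a benzene ring with fluorine on each of the five other ring carbons. In the propyl member, S1 bears an unbranched chain of three carbons, joined through its end carbon. On both sides of both reactions, this group sits directly on S1, an atom whose bonds change.

Lower means further towards the negative; at 1.0 kcal/mol or less apart, two reaction energies are too close to call; only the medium changes; the reaction energies stay electronic and at B3LYP-D3(BJ)/def2-SVP; right-hand side less left-hand side, taken between the separate, relaxed molecules of the two sides: that is either member's reaction energy; structures are not part of the comparison: reactants and products are the gas-phase ones in both media.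

For the reaction energy in the gas phase the calculation returns -19.3 kcal/mol for the pentafluorophenyl member and -23.3 kcal/mol for the propyl member: a difference of 4.0 kcal/mol, and the propyl member lies lower.

In a conductor-like polarizable continuum model of toluene the pentafluorophenyl member shows a reaction energy of -19.1 kcal/mol, the propyl member one of -23.0 kcal/mol; the propyl member's reaction energy is the lower of the two, by 3.9 kcal/mol.

The propyl member's reaction energy less the pentafluorophenyl member's equals the energy of an exchange on paper, in which the propyl member's reaction runs forwards and the pentafluorophenyl member's backwards.

From the gas phase to the conductor-like model of toluene, +0.2 kcal/mol is the shift of the pentafluorophenyl member's reaction energy and +0.3 kcal/mol that of the propyl member's; that takes the difference from -4.0 kcal/mol to -3.9 kcal/mol: a change of 0.1 kcal/mol.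

Within the class (217 counted pairs from 172 reactions), a pair's difference changes by a median of 0.3 kcal/mol, against 0.5 kcal/mol for a reaction energy alone, both as sizes; in eight pairs out of ten the change is 0.5 kcal/mol or less; 144 pairs can be ranked in the gas phase, and in the conductor-like model of toluene the ranking is unchanged in 137, reversed in none and lost, as too close, in 7; this pair was itself counted.

Looking ahead to the next pair of this class, carry the difference in the gas phase over unchanged; eight times out of ten the difference in the conductor-like model of toluene lies within 0.5 kcal/mol of that; the lower member stays the lower in 137 of 144 pairs that can be ranked; the 0.3 kcal/mol of a difference compares with 0.5 kcal/mol for a reaction energy on its own: larger, though not double; whether the continuum model is right in itself, these counts do not say.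

In this pair the difference changes by 0.1 kcal/mol, within the rule's 0.5 kcal/mol; in the gas phase as in the conductor-like model of toluene, the lower reaction energy belongs to the propyl member.

How often such an estimate holds was counted on some computed cases of the class; for further cases it may hold less often.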